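`C[S:3]C(F)(F)F.N#Cc1cccc([C:5](=[O:7])[O:4][OH:8])c1`

Which of S3-O8, H8-O7, O8-H8 and O8-O4 have to be made, and which broken, in this reaction? Here it is as drawn: `C[S:3]C(F)(F)F.N#Cc1cccc([C:5](=[O:7])[O:4][OH:8])c1>>C[S@:3](C(F)(F)F)=[O:8].N#Cc1cccc([C:5]([OH:7])=[O:4])c1`. The step drawn here, read from left to right, is an oxidation of a sulfide or thiophene at sulfur by a peracid.

You make S3-O8 and H8-O7, and you break O8-H8 and O8-O4: two bonds form and two break. What are the two molecules? On the left stands the sulfide `C[S:3]C(F)(F)F`, whose sulfur S3 carries a methyl group and a trifluoromethyl group and, as drawn, no oxygen. Beside it stands the peracid `N#Cc1cccc(C(=O)OO)c1`, a benzene ring with a cyano group and the peracid group in meta positions: one ring carbon lies between the two ring carbons that bear them.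

Where are the reacting atoms of the peracid? The chain runs out from the ring through C5, which carries O7 by a double bond and O4 by a single bond. O4 is joined to O8, and O8 carries H8. O8 is the atom that S3 takes up: O8-O4 breaks and S3-O8 forms. And H8? O8-H8 breaks and H8-O7 forms, which puts H8 on the oxygen that was doubly bonded to C5. C5-O7 drops to a single bond, and O4-C5 rises to a double bond. The ring, the cyano group and the two groups on sulfur stay as drawn. The right side holds `C[S@@:3](=[O:8])C(F)(F)F`, with S3 now bearing an oxygen and a configuration drawn at sulfur, and `N#Cc1cccc(C(=O)O)c1`, whose carboxylic acid group stands where the peracid group stood.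

The geometries come from B3LYP-D3(BJ)/def2-SVP; the barriers, electronic energies in the gas phase, count from the separated molecules. This step's barrier is 23.2 kcal/mol at M06-2X/def2-TZVP and 20.0 kcal/mol at ωB97M-V/def2-TZVP: it moves by -3.2 kcal/mol. Its class, 68 steps computed alike, has a median of -3.1 kcal/mol for that change, with eight of ten from -3.6 kcal/mol to -2.9 kcal/mol: this step lies inside that span. The barrier at M06-2X/def2-TZVP with the class's median added came within 0.5 kcal/mol of the barrier at ωB97M-V/def2-TZVP in eight of ten or more of these steps: allow for as much on a next step of the class. For this step the sum is 20.1 kcal/mol and the barrier at ωB97M-V/def2-TZVP 20.0 kcal/mol: 0.1 kcal/mol apart, within the allowance; without the median added the miss is 3.2 kcal/mol; this step is itself among the 68 steps counted.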